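In `FC(F)(F)[C:7]#[N+:4][O-:2].C/[CH:8]=[N:5]/c1ccc(Cl)cc1>>C[C@@H:8]1[O:2][N:4]=[C:7](C(F)(F)F)[N:5]1c1ccc(Cl)cc1` two bonds have to be made, C7-N5 and O2-C8, and none has to be broken outright: C7-N4 and N5-C8 each stay as bonds, with a changed order, and no atom leaves either molecule.

As drawn, from left to right, this step is a 1,3-dipolar cycloaddition of a nitrile oxide to an imine.

What does the nitrile oxide bring? In `[O-:2][N+:4]#[C:7]C(F)(F)F` three atoms stand in a chain, C7, N4 and O2. C7-N4 is drawn as a triple bond, and O2-N4 is drawn as a single bond on both sides of the arrow. N4 bears the formal positive charge and O2 the formal negative charge. C7 carries the trifluoromethyl group.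

What does the imine bring? In `C/[CH:8]=[N:5]/c1ccc(Cl)cc1` the double bond N5-C8 joins two differently substituted ends. C8 bears a methyl group and a hydrogen. N5 bears a para-chlorophenyl group, with the chlorine on the ring position opposite N5.

Which end of one molecule meets which end of the other? As drawn, C7 joins N5 and O2 joins C8. At the saddle point the reacting atoms form a ring of five atoms, in the sequence O2, N4, C7, N5, C8.

What happens to the multiple bonds? C7-N4 drops to a double bond, and N5-C8 drops to a single bond.

What is new in the product `C[C@@H:8]1[O:2][N:4]=[C:7](C(F)(F)F)[N:5]1c1ccc(Cl)cc1`? It holds a five-membered ring, closed by the new bonds C7-N5 and O2-C8. The formal charges on N4 and O2 are gone. C8 now bears four different substituents and is a stereocentre, drawn with one configuration.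

The geometries come from B3LYP-D3(BJ)/def2-SVP; the barriers, electronic energies in the gas phase, count from the separated molecules. This step's barrier reads 2.4 kcal/mol at B3LYP-D3(BJ)/def2-SVP and 7.2 kcal/mol at ωB97M-V/def2-TZVP, a move by +4.8 kcal/mol. That move has a median of +4.3 kcal/mol in its class (57 steps computed alike) and runs from +3.4 kcal/mol to +5.4 kcal/mol in eight of ten: this step lies inside that span. Add the class's median to a barrier at B3LYP-D3(BJ)/def2-SVP: in eight of ten or more of these steps the sum lay within 1.1 kcal/mol of the barrier at ωB97M-V/def2-TZVP; on a next step of the class allow for as much. For this step too the sum came within the allowance: 6.7 kcal/mol, 0.5 kcal/mol from its barrier at ωB97M-V/def2-TZVP; with nothing added the two barriers lie 4.8 kcal/mol apart; this step is one of the 57 steps counted.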